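How large is the barrier? I start with the drawing. `OC(c1ccc(cc1)-c1c[s:8][c:6]([N:1]2[CH2:7][CH2:2][CH:5]([CH2:9][CH2:4]2)[O:3]Cc2c(noc2C2CC2)-c2c(cccc2Cl)Cl)n1)=O` I look for what moves. The labels walk a ring: N1-C4, C4-C9, C9-C5, C5-C2, C2-C7, C7-N1. I count every ring atom once. The step is a piperidine ring passing out of its chair. Everything else hangs from this ring. N1 carries C6 of a thiazole, and S8 is bonded to C6. The far side of that thiazole bears a benzoic acid. C5 carries O3, and O3 leads through a methylene to an isoxazole. That isoxazole holds a cyclopropyl group and a dichlorophenyl group. Both chlorines sit next to the link between the phenyl ring and the isoxazole. Where does the ring start? The chair is the one in which O3 on C5 is axial. Whether this chair is the lower of the two was not computed. Where does it go? From the chair the ring moves to a boat-like form. Behind both geometries and energies stands OrbMol v2, which is a neural network potential. Before any number, a forecast came from the drawing alone.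

The forecaster began from an ordinary saturated carbon ring and considered what such a ring pays to reach its crest and what it keeps in the boat-like form. It then judged that N1 was no normal amine nitrogen, for its lone pair was delocalised into C6 of the thiazole, which left N1 almost flat and made torsions about it cheap, and this was taken to trim both energies a little. Against that, the forecaster weighed the thiazole, which had to stay in plane with N1 and might lose conjugation or press against the hydrogens on C4 and C7. It also took the start for the less favourable chair, where O3 met axial hydrogens, a small penalty for an atom as little as oxygen, though one that leaving the chair would relieve. The arm bearing the isoxazole could swing outward and perhaps gain a little dispersion contact, while the benzoic acid and the dichlorophenyl group were judged mere spectators. The forecaster settled on a barrier a little under that of the carbon ring and a boat-like form clearly above the start.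

Now I open the calculation. Gas-phase electronic energy is meant, measured from the first minimum, save where noted. I read a barrier of 6.6 kcal/mol in electronic energy. The path began from one starting conformer. On the barrier in electronic energy the forecaster gave 9.0 kcal/mol, which is 2.4 kcal/mol too high. I add 6.6 kcal/mol as the free energy of activation at 298 K (Grimme's treatment of low modes). Where does the end lie? The second minimum sits 3.8 kcal/mol above the first in electronic energy. For the end minus the start in electronic energy the forecast came to 4.0 kcal/mol, 0.2 kcal/mol too high. In free energy at 298 K the end lies at 3.7 kcal/mol against the start. I note a barrier of 2.8 kcal/mol in electronic energy for the way back. What happens at N1 along the way? In the chair the sum of the three bond angles at N1 is about 350°, at the saddle point 359°, in the boat-like form about 360°. The twist about C6-N1 (zero when flat) is about 10° at the saddle point. The potential imitates ωB97M-V in def2-TZVPD. I stop at this one path. Other ways out of this chair, and the other chair, were not computed.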